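Notes to self on one cycloaddition and on what its barrier means. Start with the drawings. The small partner is `[CH:1]#[N+:4][O-:2]`: a carbon bearing one hydrogen, a nitrogen with a formal positive charge and an oxygen with a formal negative charge, in a row. The other partner is `CC/[CH:5]=[CH:3]/[N+](=O)[O-]`. C3 carries the nitro group, C5 carries the ethyl group, and the two groups are drawn trans across the double bond. The product `CC[C@H:5]1[CH:1]=[N:4][O:2][C@@H:3]1[N+](=O)[O-]` is a five-membered ring. Two new bonds are needed: C1-C5 forms and O2-C3 forms. C5-C3 drops to a single bond, and C1-N4 drops from a triple to a double bond. The reacting atoms make a ring of five at the transition state.

What would one expect from the drawings alone? The forecaster reasoned that the small three-atom partner should be reactive. It reasoned that the nitro group should bring the alkene's empty orbital closer to the filled orbital of the other partner, which should place the barrier at the low end for this type of reaction. The forecaster thought that the ethyl group on C5 would add a small cost. For the reaction energy, the forecaster argued that trading pi bonds for two sigma bonds should release a great deal of energy, and that the nitro group would change this hardly at all.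

Convention before any energy: what follows is electronic energy at ωB97M-V/def2-TZVP on geometries from B3LYP-D3(BJ)/def2-SVP in the gas phase wherever nothing else is named, with each barrier counted from the separated molecules. For the saddle point the calculation gives a barrier in electronic energy above the separated molecules at ωB97M-V/def2-TZVP//B3LYP-D3(BJ)/def2-SVP in the gas phase that comes to 14.8 kcal/mol. On the height of the climb: the blind forecast of 10.0 kcal/mol for the barrier in electronic energy above the separated molecules at ωB97M-V/def2-TZVP//B3LYP-D3(BJ)/def2-SVP in the gas phase came out 4.8 kcal/mol too low. Across the whole step there is a reaction energy in electronic energy between the separate, relaxed molecules of the two sides at ωB97M-V/def2-TZVP//B3LYP-D3(BJ)/def2-SVP in the gas phase that comes to -48.5 kcal/mol. The blind forecast of -45.0 kcal/mol for the reaction energy in electronic energy between the separate, relaxed molecules of the two sides at ωB97M-V/def2-TZVP//B3LYP-D3(BJ)/def2-SVP in the gas phase came out 3.5 kcal/mol too high.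

Now the kinds of energy. Zero-point energy is the vibrational energy that a molecule keeps even in its lowest vibrational state. Step one: going from electronic energy to electronic energy with zero-point energy at B3LYP-D3(BJ)/def2-SVP in the gas phase raises the barrier, counted from the separated molecules, by 1.4 kcal/mol. For enthalpy, going from electronic energy to enthalpy at B3LYP-D3(BJ)/def2-SVP in the gas phase moves the barrier, counted from the separated molecules, by 0.5 kcal/mol, which counts as about the same. With the free energy the same saddle point has a barrier in free energy (harmonic, 1 atm) above the separated molecules at ωB97M-V/def2-TZVP//B3LYP-D3(BJ)/def2-SVP in the gas phase that comes to 27.3 kcal/mol. Treating the low modes differently yields a barrier in free energy (low modes after Grimme, 1 atm) above the separated molecules at ωB97M-V/def2-TZVP//B3LYP-D3(BJ)/def2-SVP in the gas phase that comes to 27.6 kcal/mol. Changing the standard state leaves a barrier in free energy (harmonic, 1 M) above the separated molecules at ωB97M-V/def2-TZVP//B3LYP-D3(BJ)/def2-SVP in the gas phase that comes to 25.4 kcal/mol.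

Last, the starting point of the count. The two partners can form a complex, and counting from there I get a barrier in electronic energy above the complex of the two partners at ωB97M-V/def2-TZVP//B3LYP-D3(BJ)/def2-SVP in the gas phase that comes to 17.6 kcal/mol. In free energy that zero means a barrier in free energy (harmonic, 1 atm) above the complex of the two partners at ωB97M-V/def2-TZVP//B3LYP-D3(BJ)/def2-SVP in the gas phase that comes to 21.7 kcal/mol. At the level of the geometries, counted from the complex of the two partners the barrier in electronic energy at B3LYP-D3(BJ)/def2-SVP in the gas phase is 4.1 kcal/mol higher than counted from the separated molecules. One caution: in a basis of this size each partner borrows the other's basis functions once the two are close, which lowers the complex and the transition state by a few kcal/mol against the separated molecules (basis-set superposition).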